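Bonds to make and break, read off `C[O:5][C:2][CH2:3]c1ncco1>>C[O:5]/[CH:2]=[CH:3]/c1ncco1`: H3-C2 forms, H3-C3 breaks. As drawn, from left to right, this step is a 1,2-shift of hydrogen in a singlet carbene.

Notes on the left side. The reactant is a neutral molecule built as a chain: a methyl group on O5, then C2, then C3, then a five-membered ring. C2 is the carbene carbon. As drawn it has two bonds, one to O5 and one to C3, and it bears no hydrogen at all, so the oxygen of a methoxy group stands directly on the carbene centre. C3 is a methylene carbon with four bonds: to C2, to H3, to a second hydrogen, and to the ring. The ring holds three carbons, one nitrogen and one oxygen. C3 is attached to the ring carbon that lies between the nitrogen and the oxygen, and the other two ring carbons each bear one hydrogen.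

The reacting atoms are neighbours: H3 starts on C3 and ends on C2, a shift across the bond that joins them. Nothing leaves and nothing joins, so reactant and product are isomers. The ring and the methyl group are drawn the same on both sides.

New in the product are H3-C2 and the double bond between C2 and C3. C2 now bears O5, the former H3 and C3, and C3 bears the ring and its one remaining hydrogen. As drawn, the methoxy group and the ring stand on opposite sides of that double bond.

B3LYP-D3(BJ)/def2-SVP, gas phase, for energies, geometries and harmonic frequencies alike; in this class one molecule passes through the saddle point, and both barriers count from the reactant at its lowest located minimum. Added here is the change in zero-point energy, the energy that a molecule's vibrations keep even at absolute zero. This reaction's barrier: 20.5 kcal/mol in electronic energy, 18.5 kcal/mol with zero-point energy; the correction is -2.0 kcal/mol. 117 reactions of the class are counted: their median correction is -2.0 kcal/mol, and four of five run from -2.6 kcal/mol to -1.6 kcal/mol. For a further reaction of the class: its electronic barrier less 2.0 kcal/mol, margin 0.6 kcal/mol: enough in at least four of five counted reactions. Here: 20.5 kcal/mol less 2.0 kcal/mol leaves 18.5 kcal/mol, against 18.5 kcal/mol computed: 0.0 kcal/mol apart, inside the margin.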